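Take this reaction apart with me, one structure at a time: `CN1[CH2:7][C:3](c2ccc(C#N)cc2)=[C:5](C)[CH2:8]1>>Cn1[cH:7][c:3](-c2ccc(C#N)cc2)[c:5](C)[cH:8]1.[H][H]`.

What do you see on and next to the reacting atoms? Start with the five-membered ring of the reactant, `C[C:5]1=[C:3](c2ccc(C#N)cc2)[CH2:7]N(C)[CH2:8]1`: one nitrogen and four carbons. The nitrogen carries a methyl group and is bonded to C7 and C8, two methylene carbons. C7 holds H7 and C8 holds H8, and each of these carbons holds one further hydrogen, which it keeps. Next to C7 stands C3, which bears a phenyl ring with a cyano group at its para position. Next to C8 stands C5, which bears a methyl group. C3 and C5 share the one double bond of the ring as drawn, and neither of them holds a hydrogen.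

Now, what has to happen? Look at the other side of the arrow: there stand `C[c:5]1[cH:8]n(C)[cH:7][c:3]1-c1ccc(C#N)cc1`, a pyrrole ring with the same groups in the same places, and `[H][H]`, molecular hydrogen. One molecule goes in and two come out, and no outside partner takes part. Where do the two hydrogens of the new molecule come from? They are H7 and H8, so H7-H8 forms, while H7-C7 and C8-H8 break. That makes two carbon-hydrogen bonds broken and one hydrogen-hydrogen bond made. What happens in the ring? C7-C3 gains double-bond character, C5-C8 gains double-bond character, and C3-C5 drops to a single bond. The nitrogen keeps its methyl group, and the cyano group and the phenyl ring stay as drawn.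

Each number in a solvent rests on single points at the gas-phase geometries, in electronic energy at B3LYP-D3(BJ)/def2-SVP, and is set against the gas phase; the barrier is counted from the minimum at the reactant end of the path; up to 0.5 kcal/mol counts as about the same.

For this step the calculation gives a barrier of 45.4 kcal/mol in the gas phase.

With the conductor-like model, acetonitrile lowers the barrier by 1.0 kcal/mol; toluene lowers it by 0.5 kcal/mol: the second counts as about the same as in the gas phase.

With SMD, acetonitrile lowers the barrier by 0.7 kcal/mol; toluene lowers it by 0.1 kcal/mol: the second counts as about the same as in the gas phase.

For each solvent the two continuum models, the conductor-like one and SMD, give barriers within 0.5 kcal/mol of each other.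

Charges are IAO charges.

The named atoms are the ring carbons C7, C3, C5 and C8 and the hydrogens H7 and H8: at them H7-C7 and C8-H8 break, H7-H8 forms, C7-C3 and C5-C8 gain double-bond character, and C3-C5 drops to a single bond.

At the transition state the named atoms bear 0.23 e less charge, signs aside, than at the reactant end of the path.

Take 100 steps computed alike whose named atoms bear over 0.10 e less charge, signs aside, at the transition state: acetonitrile in the conductor-like model lowers the barrier in 31 of them, leaves it about the same in 35 and raises it in 34; this step is among the 31 with the lower barrier; in SMD acetonitrile lowers this step's barrier.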